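How high is the barrier when an amide swings about its carbon-nitrogen bond in these two molecules? Begin with the drawings: look first at case A, `c1(OC)n2nc(C(F)(F)F)[c:3](c2ccc1)[C:1](=[O:6])[NH:4][c:5]1c(c[n+]([O-])cc1Cl)Cl`, and then at case B, `N#Cc1c(c(s[c:7]1[NH:13][C:9]([c:8]1c(F)cc(c[c:11]1F)NS(=O)(=O)CCC)=[O:12])C(=O)OCC)C`. At the moving part they are alike: each has a carbonyl carbon, C1 or C9, holding an oxygen, O6 or O12, and a nitrogen, N4 or N13, and that nitrogen carries a hydrogen, H4 or H13, and an aromatic ring carbon, C5 or C7. In each the step is a rotation around the bond from carbon to nitrogen in an N-aryl amide. The differences lie in what those atoms hold. In case A, C5 sits in a pyridine ring oxidised at its nitrogen, and chlorine atoms occupy both ring carbons beside C5. In case B, C7 sits in a thiophene ring, between the ring sulfur and a carbon bearing a cyano group. On the acyl side, C1 is bonded to C3 of a pyrazole ring fused to a pyridine ring, with a trifluoromethyl group on the ring carbon beside C3, whereas C9 is bonded to C8 of a benzene ring with fluorine atoms on both neighbouring carbons. At the outer edges, case A carries a methoxy group on its fused pyridine ring, while case B carries an ethyl ester and a methyl group on the thiophene ring and a propylsulfonylamino group on the benzene ring. The origin of both geometries and energies is OrbMol v2, which is a neural network potential.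

Take case A first, following the atoms around the carbonyl. The side of O6 of case A is held by C5 in the form it leaves and by H4 in the form it reaches. At the transition state C1-N4 of case A comes to 1.46 Å; it is 1.40 Å in the form it leaves and 1.39 Å in the form it reaches. Now watch the ring attachments. C3-C1 of case A turns as well on the way. A turn about N4-C5 of case A comes with the motion. The zero is the starting minimum, with gas-phase electronic energy. For this path the calculation gives a 10.0 kcal/mol barrier for case A. One starting conformer of each molecule was followed. End minus start of case A comes to 0.1 kcal/mol, and the two count as level. Keep the origin of these figures in mind. OrbMol v2 imitates ωB97M-V/def2-TZVPD.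

Turn to the second drawing and follow the same kinds of atoms around its carbonyl. C7 and H13 of case B trade places: C7 is on the side of O12 in the form it leaves, H13 in the form it reaches. At the transition state the torsion O12-C9-N13-H13 of case B comes to 65°; it is about 180° in the form it leaves and about 0° in the form it reaches. At the saddle point the torsion angle O12-C9-N13-C7 of case B comes to -73°; it is about 0° in the form it leaves and about -175° in the form it reaches. At the saddle point C7 and H13 of case B straddle the carbonyl plane and lean toward O12. In the form it leaves C9-N13 of case B is 1.37 Å, at the saddle point 1.45 Å, in the form it reaches 1.38 Å. The angle sum at N13 of case B moves from 360° through about 345° in the transition structure to 360°. C8-C9 of case B turns as well on the way. The twist about C8-C9 (zero when flat) of case B is about 40° in the form it leaves, about 25° in the transition structure and about 80° in the form it reaches. C9-C8 of case B goes from 1.49 Å in the form it leaves to 1.48 Å at the saddle point and to 1.50 Å in the form it reaches. The energy profile of this path passes through a saddle point 18.2 kcal/mol above the start for case B. Counted from the start, the final form of case B is 2.5 kcal/mol higher. That summit also gives a barrier of 15.7 kcal/mol for the way back of case B. Each molecule has one located transition state here, and others may exist. Now lay the two paths side by side. Case B has the higher barrier, 8.2 kcal/mol above that of case A. Keep the whole drawings in view when reading that gap. The molecules differ in more than the groups beside the axis.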